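The trifluoromethyl member is `CC(C)[C:3]#[N+:8][O-:9].FC(F)(F)[C:5]#[CH:1]>>CC(C)[c:3]1[n:8][o:9][cH:1][c:5]1C(F)(F)F`, and the methyl member is `CC(C)[C:3]#[N+:8][O-:9].C[C:5]#[CH:1]>>CC(C)[c:3]1[n:8][o:9][cH:1][c:5]1C`.

The two reactions shown share their class: either one, taken from left to right as drawn, is a 1,3-dipolar cycloaddition of a nitrile oxide to an alkyne.

A single group separates the two reactions: the trifluoromethyl member carries a trifluoromethyl group on C5, and the methyl member carries a methyl group there. On the left-hand side of each stand two separate molecules. One, common to both members, is the nitrile oxide, whose chain runs from an isopropyl group through C3 and N8 to O9, with a triple bond between C3 and N8, a positive formal charge on N8 and a negative one on O9. The other is the alkyne, with its triple bond between C5 and C1; C1 ends in hydrogen, and C5 bears the varied group. On the right-hand side of each stands one molecule, a neutral five-membered ring of C3, N8, O9, C1 and C5. Two bonds are new there: C3-C5 forms and O9-C1 forms, and these close the ring. The triple bonds between C3 and N8 and between C5 and C1 are gone, each pair of atoms now joined by a ring bond, and the formal charges are gone as well. The varied group sits directly on C5, an atom whose bonds change, on both sides: on the alkyne carbon at the left, and on the ring carbon bonded to C3 and C1 at the right.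

For both members the reaction energy is taken between the separate, relaxed molecules of the two sides, right-hand side less left-hand side; a difference of 1.0 kcal/mol or less is too close to call; above that, the lower reaction energy is the more negative or less positive one; reactants and products keep their gas-phase structures, and the solvent model is applied to these in a single-point calculation; what is compared throughout is the electronic reaction energy at B3LYP-D3(BJ)/def2-SVP.

Taken in the gas phase, the reaction energy is -88.0 kcal/mol in the trifluoromethyl member's case and -79.0 kcal/mol in the methyl member's: the trifluoromethyl member is lower in reaction energy by 9.0 kcal/mol.

The trifluoromethyl member's reaction energy in a conductor-like polarizable continuum model of acetonitrile amounts to -85.2 kcal/mol, the methyl member's to -76.5 kcal/mol, so that the trifluoromethyl member lies 8.7 kcal/mol lower.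

The difference, the methyl member's reaction energy less the trifluoromethyl member's, is itself a reaction energy: that of a formal exchange, the methyl member's reaction run forwards and the trifluoromethyl member's run backwards.

The shifts from the gas phase to the conductor-like model of acetonitrile are +2.8 kcal/mol (the trifluoromethyl member) and +2.5 kcal/mol (the methyl member); the difference between the two changes by 0.3 kcal/mol, from +9.0 kcal/mol to +8.7 kcal/mol.

For 245 counted pairs from 172 reactions of the class, one reaction energy shifts by 2.1 kcal/mol and a pair's difference by 0.4 kcal/mol (median sizes); in eight pairs out of ten the difference changes by 0.9 kcal/mol at most; ranking is possible in the gas phase for 156 pairs: in the conductor-like model of acetonitrile the ranking comes out the same in 139, opposite in none, too close to call in 17; this pair is one of the pairs counted for the class.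

For a pair of the class that was not counted, the difference in the gas phase serves as the estimate in the conductor-like model of acetonitrile, to within 0.9 kcal/mol eight times out of ten; the lower member stays the lower in 139 of 156 pairs that can be ranked; a difference changes by 0.4 kcal/mol in the median, a reaction energy on its own shifts by 2.1 kcal/mol: at least twice as much; whether the continuum model is right in itself, these counts do not say.

This pair: a change of 0.3 kcal/mol in the difference, within the 0.9 kcal/mol that covers eight pairs in ten; and the trifluoromethyl member keeps the lower reaction energy from the gas phase to the conductor-like model of acetonitrile.

How often such an estimate holds was counted on some computed cases of the class; for further cases it may hold less often.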